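`COC(=O)[C:4](C#N)=[N+:7]=[N-:1].CC[C:2](C)=[S:8]`

Which bonds among C4, N7, N1, C2 and S8 have to be made and broken in `COC(=O)[C:4](C#N)=[N+:7]=[N-:1].CC[C:2](C)=[S:8]>>CC[C@:2]1(C)[N:1]=[N:7][C@:4](C#N)(C(=O)OC)[S:8]1`?

The step drawn here, read from left to right, is a 1,3-dipolar cycloaddition of a diazo compound to a thiocarbonyl group.

C4-S8 and N1-C2 are the two new bonds on the product side. C4-N7 drops to a single bond, and S8-C2 drops to a single bond. No bond breaks outright, and no atom leaves either molecule.

What are the two molecules on the left? The first is the diazo compound: C4 bears a methyl ester group and a cyano group and is double-bonded to N7, which carries a positive formal charge. N7 is double-bonded in turn to the terminal atom N1, which carries a negative formal charge. The second is a thioketone: C2 bears a methyl group and an ethyl group and is double-bonded to S8.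

What stands on the right? It is one neutral molecule with a ring of five atoms, running from C2 through N1, N7, C4 and S8 back to C2. N1 and N7 are double-bonded within that ring, and neither carries a formal charge.

What sits at the two ring carbons? Each has four different substituents, and the drawing gives a configuration at both.

A reaction energy is the difference between the separate, relaxed molecules of the two sides; all energies are electronic energies in the gas phase; the geometries come from B3LYP-D3(BJ)/def2-SVP and stay the same at both levels.

For this step the calculation gives a reaction energy of -18.7 kcal/mol at M06-2X/def2-TZVP and of -22.7 kcal/mol at ωB97M-V/def2-TZVP, a shift of -4.0 kcal/mol.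

Within the class, over 71 counted steps, shifts run from -4.0 kcal/mol to -2.6 kcal/mol in eight cases of ten, with a median of -3.3 kcal/mol; this step is among those counted and lies at the lower end of that span.

Given a further step of the class, take 3.3 kcal/mol off the value at M06-2X/def2-TZVP, and the result estimates that step's reaction energy at ωB97M-V/def2-TZVP, allowing 0.7 kcal/mol (how far that span reaches from its median); the margin tells how well the one level can stand in for the other in this class, not how accurate either is.

Applied to this step, the rule turns -18.7 kcal/mol into -22.0 kcal/mol (less 3.3 kcal/mol), against -22.7 kcal/mol at ωB97M-V/def2-TZVP, a gap of 0.7 kcal/mol, inside the margin.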